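`[BH3-:4][NH3+:9].C/[CH:3]=[N:7]/C>>[BH2:4][NH2:9].C[CH2:3][NH:7]C`

`[BH3-:4][NH3+:9].C/[N:7]=[CH:3]/c1ccccc1Cl>>[BH2:4][NH2:9].C[NH:7][CH2:3]c1ccccc1Cl`

Taken from left to right as drawn, the one reaction is a transfer of two hydrogens from an amine borane to an imine and so is the other.

Swap one group and you have the other reaction: the methyl group on C3 of the imine in the methyl member is a 2-chlorophenyl ring in the 2-chlorophenyl member. On the left-hand side of each reaction stand two molecules: the amine borane, with H4 on B4 and H9 on N9, and the imine, with its double bond between C3 and N7. The right-hand side also holds two molecules: the boron-nitrogen compound, which has neither H4 nor H9, and a secondary amine made from the imine. For both members, the right-hand side has two bonds that the left-hand side lacks: H9-N7 and H4-C3. Two bonds of the left-hand side are gone: H9-N9 and B4-H4. C3-N7 drops to a single bond. The formal charges drawn on B4 and N9 are absent on the right-hand side. The changed group sits directly on C3 on each side, and C3 is an atom whose bonds change. In the 2-chlorophenyl member, the chlorine stands on the ring carbon next to the one attached to C3, three bonds from C3.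

A difference of 1.0 kcal/mol or less is too close to call; above that, the lower reaction energy is the more negative or less positive one; either member's reaction energy is a difference between the separate, relaxed molecules of the two sides: right-hand side less left-hand side; the four numbers rest on the structures optimised at B3LYP-D3(BJ)/def2-SVP, on which the harmonic frequencies are computed at the same level; what is compared throughout is the reaction energy at B3LYP-D3(BJ)/def2-SVP in the gas phase; free energy is meant at 298.15 K, with each molecule as an ideal gas at 1 atm.

Taken in electronic energy, the reaction energy is -26.5 kcal/mol in the methyl member's case and -24.7 kcal/mol in the 2-chlorophenyl member's: the methyl member is lower in reaction energy by 1.8 kcal/mol.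

In free energy the reaction energy of the methyl member is -24.5 kcal/mol and that of the 2-chlorophenyl member -23.0 kcal/mol; the methyl member's reaction energy is the lower of the two, by 1.5 kcal/mol.

The difference, the 2-chlorophenyl member's reaction energy less the methyl member's, is itself a reaction energy: that of a formal exchange, the 2-chlorophenyl member's reaction run forwards and the methyl member's run backwards.

On going from electronic energy to free energy the reaction energy of the methyl member shifts by +2.0 kcal/mol, the one of the 2-chlorophenyl member by +1.7 kcal/mol; the difference reads +1.8 kcal/mol in electronic energy and +1.5 kcal/mol in free energy and so changes by 0.3 kcal/mol.

For 151 pairs from 125 reactions of the class, this change of the kind of energy shifts a reaction energy by 2.0 kcal/mol and the difference within a pair by 0.4 kcal/mol, median sizes; in eight pairs out of ten the difference changes by at most 0.8 kcal/mol; a lower member is named in electronic energy in 95 pairs; in free energy that member stays lower in 83, gives way in none, and the call is too close in 12; that count includes this pair.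

If a further pair from the class is to be judged, no correction is applied: the difference in electronic energy is taken over in free energy, and eight times out of ten that misses by 0.8 kcal/mol or less; the ranking is kept in 83 of 95 ranked pairs; single reaction energies are shifted at least twice as much, 2.0 kcal/mol against 0.4 kcal/mol in the median; the 0.8 kcal/mol reflects how the differences scatter, not how accurate the harmonic treatment is.

Held against that rule, this pair's difference changes by 0.3 kcal/mol, within the rule's 0.8 kcal/mol; and the methyl member keeps the lower reaction energy from electronic energy to free energy.

How often such an estimate holds was counted on some computed cases of the class; for further cases it may hold less often.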